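Reading `Br[C:9]#[N+:8][O-:3].C[C:2](C)=[N:5]C(F)(F)F>>C[C:2]1(C)[O:3][N:8]=[C:9](Br)[N:5]1C(F)(F)F`, two bonds have to be made, C9-N5 and O3-C2, and no pair of atoms loses its bond altogether. The step drawn here, read from left to right, is a 1,3-dipolar cycloaddition of a nitrile oxide to an imine. The nitrile oxide `[O-:3][N+:8]#[C:9]Br` is a chain of three heavy atoms, O3, N8 and C9, with a bromine on C9. As drawn, O3 carries a formal negative charge, N8 carries a formal positive charge, and C9-N8 is a triple bond. The imine `C[C:2](C)=[N:5]C(F)(F)F` has a double bond between N5 and C2. Two methyl groups stand on C2, and a trifluoromethyl group stands on N5. The product `C[C:2]1(C)[O:3][N:8]=[C:9](Br)[N:5]1C(F)(F)F` is a single neutral molecule with no formal charges, built on a five-membered ring that runs C2, O3, N8, C9, N5 and back to C2. In this ring C9-N8 is a double bond and N5-C2 is a single bond. C2 has four neighbours in the product: its two methyl carbons, O3 and N5. N5 has three: C2, C9 and the trifluoromethyl carbon. All energies are electronic energies in the gas phase; both levels are run on one set of geometries, from B3LYP-D3(BJ)/def2-SVP; a reaction energy is the difference between the separate, relaxed molecules of the two sides. At M06-2X/def2-TZVP this step's reaction energy is -44.9 kcal/mol; at ωB97M-V/def2-TZVP it is -48.1 kcal/mol; the shift is -3.2 kcal/mol. Within the class, over 74 counted steps, the shift has its median at -2.8 kcal/mol; -3.5 kcal/mol to -1.8 kcal/mol holds eight of ten; among those counted, this step lies inside that span. For a further step in this class, the estimate of the reaction energy at ωB97M-V/def2-TZVP is the value at M06-2X/def2-TZVP less 2.8 kcal/mol; the margin is 1.0 kcal/mol, that span's farthest reach from its median; the margin is on the shift between the two levels alone, not on how accurate either level is. Applied to this step, the rule turns -44.9 kcal/mol into -47.7 kcal/mol (less 2.8 kcal/mol); at ωB97M-V/def2-TZVP the calculation gives -48.1 kcal/mol, 0.4 kcal/mol away, inside the margin.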